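`Cl[C:2]([CH:7]=[CH2:9])=[CH2:4].O=C[C:3](Cl)=[CH2:6]`

The ring in which the bonds change has six atoms, C9, C7, C2, C4, C6 and C3, and two molecules contribute them in the reaction `Cl[C:2]([CH:7]=[CH2:9])=[CH2:4].O=C[C:3](Cl)=[CH2:6]>>O=C[C@@:3]1(Cl)[CH2:9][CH:7]=[C:2](Cl)[CH2:4][CH2:6]1`. One molecule is a diene, a chain of four carbons joined in the order C4, C2, C7, C9, with a double bond at each end of the chain. Its terminal carbons C4 and C9 are methylene ends. A chlorine atom stands on the inner carbon C2, and the other inner carbon, C7, carries one hydrogen. The other molecule is an alkene whose double bond joins C3 to C6. C6 is a methylene end, and C3 carries a chlorine atom and a formyl group. The transition state is endo, with the formyl group as the reference group, and in it the formyl carbonyl lies s-cis to the reacting C3-C6 double bond. C9-C3 forms between one diene end and the substituted alkene carbon, and C4-C6 forms between the two methylene ends that remain. C2-C4, C9-C7 and C3-C6 each drop to a single bond, and C7-C2 rises to a double bond. The product contains a new ring of six carbon atoms. In it, C3 bears chlorine, the formyl group and two ring neighbours.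

42 reactions that we have computed ourselves make up a card (the numbers of one class's reactions, counted together) of this reaction's class: each is, as drawn, a Diels-Alder reaction; these reactions all pair a 2-substituted open-chain diene with a 1,1-disubstituted alkene; the card takes, of each reaction, the path that puts the dienophile's carbonyl, cyano or nitro group endo (under the diene, towards its two inner carbons) and places the carbon that bears it 1,4 to the diene's substituted carbon on the new ring. At ωB97M-V/def2-TZVP//B3LYP-D3(BJ)/def2-SVP in the gas phase, all energies are electronic; a barrier counts from the separated molecules. On the card the middle eight tenths of the barriers run from 12.9 kcal/mol to 18.7 kcal/mol, around a median of 16.1 kcal/mol. Estimating each member by the median of all the others gives a mean absolute error of 1.8 kcal/mol, and 60% of the members come out within two kcal/mol. Estimated from the other members alone, this reaction's barrier is 16.2 kcal/mol. Computed for this reaction itself, the barrier is 15.5 kcal/mol. Of the card's barriers eight in ten fill a range, and this one lies inside it. The estimate stands 0.7 kcal/mol too high, which is smaller than the 1.8 kcal/mol that the card errs by on the mean. At the saddle point, C9-C3 spans 2.52 Å to 2.87 Å over the card's middle eight tenths, is estimated at 2.69 Å and calculated at 2.76 Å; C4-C6 spans 1.97 Å to 2.08 Å over the card's middle eight tenths, is estimated at 2.02 Å and calculated at 2.01 Å. Which of the two forming bonds is the longer, the estimate has right: C9-C3.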